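I start with the drawing: `Cl/[CH:8]=[CH:4]/[CH:6]=[CH2:1].Clc1ccccc1[CH:9]=[O:3]>>Clc1ccccc1[C@H:9]1[CH2:1][CH:6]=[CH:4][C@H:8](Cl)[O:3]1`. In the chain, a chlorine sits on C8. C8 is double-bonded to C4, C4 is joined to C6, and C6 is double-bonded to C1, a methylene end. In the other molecule, C9 is the aldehyde carbon and O3 is its oxygen. C9 also carries a benzene ring, with a chlorine on the ring carbon next to the point of attachment.

As drawn, from left to right, this step is a hetero-Diels-Alder reaction of a diene with a heterodienophile.

I read off the changes. Two bonds form: C1-C9 and C8-O3. C1-C6 drops to a single bond. C4-C8 drops to a single bond as well. C6-C4 rises to a double bond. C9-O3 drops to a single bond. The product has a six-membered ring of C9, C1, C6, C4, C8 and O3, with the benzene ring on C9 and the chlorine on C8. The saddle point is exo, and its reacting atoms form a ring of six atoms.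

Now the open questions. How high is the barrier at the level of the structures? How much energy does the step release? What does each other level give for those structures?

I fix the structures. The saddle point and the minima on both sides were optimised at B3LYP-D3(BJ)/def2-SVP. Every other level here is a single point on them.

Unless something else is named, barriers are counted from the separated molecules and given in electronic energy, in the gas phase, at B3LYP-D3(BJ)/def2-SVP. This step has a barrier that comes to 19.4 kcal/mol above the separated molecules, in electronic energy at B3LYP-D3(BJ)/def2-SVP in the gas phase. For the overall change, the calculation has a reaction energy that comes to -30.0 kcal/mol between the separate, relaxed molecules of the two sides, in electronic energy at B3LYP-D3(BJ)/def2-SVP in the gas phase.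

I take PBE0-D3(BJ)/def2-SVP next. The saddle point now stands at a barrier that comes to 17.2 kcal/mol above the separated molecules, in electronic energy at PBE0-D3(BJ)/def2-SVP//B3LYP-D3(BJ)/def2-SVP in the gas phase. The two sides give a reaction energy that comes to -38.1 kcal/mol between the separate, relaxed molecules of the two sides, in electronic energy at PBE0-D3(BJ)/def2-SVP//B3LYP-D3(BJ)/def2-SVP in the gas phase. How big is the shift? Going from B3LYP-D3(BJ)/def2-SVP to PBE0-D3(BJ)/def2-SVP//B3LYP-D3(BJ)/def2-SVP, in electronic energy in the gas phase, lowers the barrier, counted from the separated molecules, by 2.2 kcal/mol.

On to M06-2X/def2-TZVP. Here I find a barrier that comes to 24.3 kcal/mol above the separated molecules, in electronic energy at M06-2X/def2-TZVP//B3LYP-D3(BJ)/def2-SVP in the gas phase. The two sides come out with a reaction energy that comes to -30.5 kcal/mol between the separate, relaxed molecules of the two sides, in electronic energy at M06-2X/def2-TZVP//B3LYP-D3(BJ)/def2-SVP in the gas phase. And the shift? Going from B3LYP-D3(BJ)/def2-SVP to M06-2X/def2-TZVP//B3LYP-D3(BJ)/def2-SVP, in electronic energy in the gas phase, raises the barrier, counted from the separated molecules, by 4.9 kcal/mol.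

One level remains, ωB97M-V/def2-TZVP. The saddle point has a barrier that comes to 24.3 kcal/mol above the separated molecules, in electronic energy at ωB97M-V/def2-TZVP//B3LYP-D3(BJ)/def2-SVP in the gas phase. For the two sides I write down a reaction energy that comes to -31.2 kcal/mol between the separate, relaxed molecules of the two sides, in electronic energy at ωB97M-V/def2-TZVP//B3LYP-D3(BJ)/def2-SVP in the gas phase. I close with its shift: going from B3LYP-D3(BJ)/def2-SVP to ωB97M-V/def2-TZVP//B3LYP-D3(BJ)/def2-SVP, in electronic energy in the gas phase, raises the barrier, counted from the separated molecules, by 4.9 kcal/mol.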